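Take this step, `C[C:5](C)=[CH:2]O.C[C:7](=O)[NH2:9]>>C[C:7](=O)[CH:2](O)[C:5](C)(C)[NH2:9]`, and start with what you can read off the drawing: the enol has two methyl groups on C5, and next door C2 carries a hydroxyl group and one hydrogen, while in acetamide C7 carries a methyl group and a carbonyl oxygen, and N9 is an amino group with two hydrogens. A carbon-carbon bond forms, a carbon-nitrogen bond forms, a carbon-nitrogen bond breaks and a carbon-carbon double bond becomes a single bond: this step and the other members of its class, steps that start from two molecules, taken from a public data set and computed anew, share this pattern of bonds. The class takes in which changing bonds share an atom and leaves out all else in a structure; in size the members go up to 10 non-hydrogen atoms.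

Which atoms do you watch? C2 and C5 of the enol, C7 and N9 of the amide. What does the amide give up? C7-N9 breaks, and that parts the carbonyl carbon from its nitrogen. Where do those two atoms end up? Each goes to one end of the enol's double bond: C7-C2 forms at the end with the hydroxyl group, and N9-C5 forms at the end with the two methyl groups. C5-C2 drops to a single bond. How are these atoms joined at the saddle point? C2, C5, N9 and C7 form a ring of four atoms. And what do you have in the product? A ketone, in which C7 now bears C2 in place of nitrogen, C2 bears C7, and C5 bears the amino nitrogen N9.

On geometries from B3LYP-D3(BJ)/def2-SVP throughout: electronic energies in the gas phase, with barriers from the separated molecules. +3.7 kcal/mol: by so much this step's barrier moves from B3LYP-D3(BJ)/def2-SVP, 43.4 kcal/mol, to ωB97M-V/def2-TZVP, 47.1 kcal/mol. The 217 steps of its class computed alike show +3.7 kcal/mol in the median for that change, eight of ten between +2.1 kcal/mol and +5.5 kcal/mol: this step lies inside that span. The rule to carry over to a next step of this class computed alike: barrier at B3LYP-D3(BJ)/def2-SVP plus the class's median gives the barrier at ωB97M-V/def2-TZVP, within 1.8 kcal/mol for eight of ten or more of the steps counted. Left as it stands, this step's 43.4 kcal/mol at B3LYP-D3(BJ)/def2-SVP lies 3.7 kcal/mol from its barrier at ωB97M-V/def2-TZVP; adding the median gives 47.1 kcal/mol and leaves 0.0 kcal/mol: within the allowance. This step is itself among the 217 steps counted.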